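Read as drawn, `N#CC[C@:9]1(c2ccccc2)[CH2:1][C:3](=O)[O:6]1>>N#CC[C:9](c1ccccc1)=[O:6].O=[C:3]=[CH2:1]` places a phenyl group and a cyanomethyl group on C9 of the reactant, where the ring bonds of C9 run to the methylene carbon C1 and to the oxygen O6. The step drawn here, read from left to right, is a [2+2] cycloreversion of a beta-lactone to a ketene and a carbonyl compound. The reactant is a single molecule, a lactone with a four-membered ring. C3 is the carbonyl carbon of that lactone, and it carries the carbonyl oxygen outside the ring as well as its ring bonds to C1 and O6. C1 bears two hydrogens and no other substituent. The phenyl group is attached directly to C9, and the cyano group stands one carbon away from C9, at the end of the cyanomethyl group. C9 is a stereocentre on the reactant side. On the product side stand two molecules: a ketone, in which O6 is the carbonyl oxygen on C9, and the unsubstituted ketene, made up of C1, C3 and the carbonyl oxygen of the lactone. The bond C1-C9 breaks, and O6-C3 breaks in the same step. These two bonds are opposite edges of the ring and share no atom. C1-C3 rises to a double bond in the ketene. C9-O6 rises to a double bond in the ketone, where C9 is a stereocentre no longer. A reaction energy here is the product side's energy less the reactant side's, taken between the separate, relaxed molecules of the two sides; a single level serves throughout, B3LYP-D3(BJ)/def2-SVP in the gas phase, for geometries and harmonic frequencies too; in this class one molecule becomes two; free energies are for ideal gases at 298.15 K, each species at 1 atm. This step's reaction energy: 26.7 kcal/mol in electronic energy, 9.5 kcal/mol in free energy; the correction is -17.2 kcal/mol. By itself the entropy term is -13.7 kcal/mol: each of the two products has translation and rotation of its own, where the one reactant had a single share; beside the entropy term stands -3.5 kcal/mol of zero-point energy and thermal enthalpy. For the 8,144 computed steps of whatever class in which one molecule becomes two, the largest with 24 non-hydrogen atoms, the correction has a median of -15.1 kcal/mol, and four in five lie between -17.1 kcal/mol and -13.3 kcal/mol; without a class to go by, the estimate is the electronic reaction energy less 15.1 kcal/mol, give or take 2.0 kcal/mol. That margin comes from the steps counted, most of which lose a small molecule, and does not hold for every class: many steps that split a molecule take off about 18 kcal/mol. Counting this class alone, 167 steps give a median correction of -17.5 kcal/mol, four in five between -18.4 kcal/mol and -16.9 kcal/mol; this step's own correction lies inside that range. To estimate the reaction energy in free energy of a further step of this class, take 17.5 kcal/mol off its electronic reaction energy and allow 0.9 kcal/mol, that range's farthest reach from its median; such a margin covers the correction alone and says nothing of how accurate either reaction energy is. For this step the count of molecules alone leads to 11.6 kcal/mol, the calculation to 9.5 kcal/mol: a gap of 2.1 kcal/mol, outside the count's margin of 2.0 kcal/mol. With the class known, 26.7 kcal/mol less 17.5 kcal/mol comes to 9.2 kcal/mol, which leaves 0.3 kcal/mol to the computed 9.5 kcal/mol, inside the class's margin of 0.9 kcal/mol; the nearer estimate is the class's.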